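`CC(=O)C[C:8]1(O)[O:4][NH:3]1`

Both reactions start from the same small ring: a three-membered ring made of C8, O4 and N3, with a hydroxyl group on C8 and a hydrogen on N3. In both, the ring opens in the same way. C8-O4 breaks, O4 stays on N3 as a negatively charged oxygen, and the hydroxyl oxygen on C8 is drawn with the positive charge in the product. For the acetonyl member the whole step reads `CC(=O)C[C:8]1(O)[O:4][NH:3]1>>[H]/[O+]=[C:8](/CC(C)=O)[NH:3][O-:4]`, and for the 1-aminoethyl member it reads `CC(N)[C:8]1(O)[O:4][NH:3]1>>[H]/[O+]=[C:8](/[C@H](C)N)[NH:3][O-:4]`.

The one change is the carbon group on C8. In `CC(=O)C[C:8]1(O)[NH:3][O:4]1` it is a methylene carrying an acetyl group; in `CC(N)[C:8]1(O)[NH:3][O:4]1` it is a carbon carrying a methyl group and an amino group. C8 is an atom that gives up a bond in this step, and the varied group is attached directly to it.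

What does this swap do to the height of the barrier? How far apart are C8 and O4 at the top of the path in each case? Where does each ring opening end in energy?

A word on conventions comes before any energy: unless something else is named, an energy here is an electronic energy at ωB97M-V/def2-TZVP on geometries from B3LYP-D3(BJ)/def2-SVP in the gas phase, and a barrier is counted from the minimum at the reactant end of the path. On the barrier, the calculation finds that from the 1-aminoethyl member to the acetonyl member the barrier in electronic energy above the minimum at the reactant end of the path at ωB97M-V/def2-TZVP//B3LYP-D3(BJ)/def2-SVP in the gas phase goes down by 2.9 kcal/mol, from 39.0 kcal/mol to 36.1 kcal/mol.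

Now the transition states. The bond to ask about is C8-O4, the one next to the varied group. For what comes next, by bond order is meant the Wiberg bond order in the IAO basis, at B3LYP-D3(BJ)/def2-SVP. Setting the two saddle points side by side, the two members are about the same in the C8-O4 distance and the share of its change in bond order that C8-O4 has made, all at the transition state. As for the position on the path, the transition state is late in both members.

Then the end of the step. The computed path gives a reaction energy for the acetonyl member of -5.5 kcal/mol in electronic energy between the minima at the two ends of the path at ωB97M-V/def2-TZVP//B3LYP-D3(BJ)/def2-SVP in the gas phase. Its counterpart has a reaction energy for the 1-aminoethyl member of -4.5 kcal/mol in electronic energy between the minima at the two ends of the path at ωB97M-V/def2-TZVP//B3LYP-D3(BJ)/def2-SVP in the gas phase.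

One more look, this time with the method that supplied the geometries. The acetonyl member shows a 32.8 kcal/mol barrier in electronic energy above the minimum at the reactant end of the path at B3LYP-D3(BJ)/def2-SVP in the gas phase for the acetonyl member. The other ring opening comes to a 38.1 kcal/mol barrier in electronic energy above the minimum at the reactant end of the path at B3LYP-D3(BJ)/def2-SVP in the gas phase for the 1-aminoethyl member.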